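The first reactant is `C[N-:8][N+:1]#[C:7]C(F)(F)F`. In it a trifluoromethyl group sits on C7, which is drawn with a triple bond to the positively charged N1. N1 is bonded in turn to N8, which carries the negative formal charge and a methyl group. The second reactant is `CO[CH:2]=[CH2:4]`. Its double bond joins C2, which bears the methoxy group, to C4, an unsubstituted methylene end.

The product is `CO[C@@H:2]1[C:7](C(F)(F)F)=[N:1][N:8](C)[CH2:4]1`. Reading it against the reactants shows which bonds must change. C7-C2 forms, so the carbon with the trifluoromethyl group becomes the neighbour of the carbon with the methoxy group. N8-C4 forms, so the methylene end is attached to the nitrogen that carries the methyl group. C7-N1 drops to a double bond and C2-C4 drops to a single bond. The formal charges on N1 and N8 are gone in the product, and the ring as drawn has five members. At the saddle point the reacting atoms likewise form a ring of five atoms.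

Several things are open. How high is the climb? Where on the path does the transition state lie? How far has each of the two new bonds come at a given point? Does anything lie between reactants and product?

Two conventions are needed to read what comes next. For the energies, the level is B3LYP-D3(BJ)/def2-SVP in the gas phase and the energies are given in electronic energy, unless something else is named; a barrier is counted from the complex of the two partners. For the electronic side, the charges are IAO charges and the bond orders are of Wiberg's kind, in the IAO basis.

Is there a stop on the way to the ring? In the calculation the path runs in one stage.

Now the path itself, from the reactant end. The thing to look at is the pair of gaps, from C7 to C2 and from N8 to C4, and what the energy is with the atoms standing there. The computed path shows that at 4% of the stretch of the path in which the bonds change the electronic energy at B3LYP-D3(BJ)/def2-SVP in the gas phase is 6.6 kcal/mol above the complex of the two partners, with C7-C2 at 2.61 Å (bond order 0.06), N8-C4 at 2.73 Å (0.05).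

Where does the top of the profile lie? According to the calculation, the transition state comes at 36% of the stretch of the path in which the bonds change. As for its character, judged by how far the bond changes have come, the transition state is early.

How high is that top? The path's own level yields a barrier of 11.1 kcal/mol in electronic energy above the complex of the two partners at B3LYP-D3(BJ)/def2-SVP in the gas phase. A second energy on the same geometry comes out as a barrier of 14.6 kcal/mol in electronic energy above the complex of the two partners at ωB97M-V/def2-TZVP//B3LYP-D3(BJ)/def2-SVP in the gas phase.

Beyond the saddle point the same two contacts are again the thing to watch, now with an eye on their bond orders. Where does each new bond pass the midpoint of its change? For the carbon-carbon bond, C7-C2 reaches half of its change at 51% of the stretch of the path in which the bonds change. For the nitrogen-carbon bond, N8-C4 reaches half of its change at 55% of that stretch.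

What does the molecule look like in that region, and where does the energy stand? Here the two distances, their bond orders and the energy can be read side by side: at 51% of the stretch of the path in which the bonds change the electronic energy at B3LYP-D3(BJ)/def2-SVP in the gas phase is 7.8 kcal/mol above the complex of the two partners, with C7-C2 at 2.06 Å (bond order 0.49), N8-C4 at 2.24 Å (0.43).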